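Question: for the step `N/[C-:9]=C/[N@@H+:1](N)[CH3:3]>>N/[C:9](=C/[NH:1]N)[CH3:3]`, describe how the methyl group travels from nitrogen to carbon, where the transition state lies on the path, and how high the barrier is.

The bonds change inside a ring of four atoms. Its members are N1, the unlabelled alkene carbon joined to N1, C9, and the methyl carbon C3. In the reactant `N/[C-:9]=C/[N@@H+:1](N)[CH3:3]`, N1 is drawn with a positive formal charge and carries four substituents: a hydrogen, an amino group, the methyl carbon C3 and the alkene carbon. C9 is drawn with a negative formal charge; it holds an amino group and the double bond to that same alkene carbon. The molecule as a whole is neutral. In the product `N/[C:9](=C/[NH:1]N)[CH3:3]` both formal charges are gone, and C3 stands on C9. Two bonds are involved. C3-N1 breaks. C3-C9 forms. The double bond stays drawn where it was, and so do both amino groups and the hydrogen on N1.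

Three things are open. How are the two bonds placed along the path? Where does the transition state lie? How high is the climb?

Two conventions come before any value. For the energies, the level is B3LYP-D3(BJ)/def2-SVP in the gas phase and the energies are given in electronic energy, unless something else is named; a barrier is counted from the minimum at the reactant end of the path. For the electronic description, the charges are IAO charges and the bond orders are of Wiberg's kind, in the IAO basis.

The walk starts at the reactant end, with an eye on the distance from C3 to each of its two partners. The calculation finds that at 2% of the stretch of the path in which the bonds change the electronic energy at B3LYP-D3(BJ)/def2-SVP in the gas phase is 17.4 kcal/mol above the minimum at the reactant end of the path, with C3-C9 at 2.50 Å (bond order 0.06), C3-N1 at 1.63 Å (0.89).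

Next comes the question of how the two changes are spaced. For the bond to nitrogen, the calculation gives that C3-N1 reaches half of its change at 35% of the stretch of the path in which the bonds change. For the bond to carbon, C3-C9 reaches half of its change at 46% of that stretch.

Where is the top? According to the calculation, the transition state comes at 39% of that stretch. In terms of the bonds, judged by how far the bond changes have come, the transition state is central. As for the form of the profile, the path runs in one stage.

Beyond the top, the thing to look at is again the methyl carbon and its two distances, now on the product side. There the calculation finds that at 74% of the stretch of the path in which the bonds change the electronic energy at B3LYP-D3(BJ)/def2-SVP in the gas phase is 18.6 kcal/mol above the minimum at the reactant end of the path, with C3-C9 at 2.12 Å (bond order 0.81), C3-N1 at 2.35 Å (0.08).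

What remains is the height of the climb. On the path itself the calculation gives a barrier of 39.9 kcal/mol in electronic energy above the minimum at the reactant end of the path at B3LYP-D3(BJ)/def2-SVP in the gas phase. With the energy taken again on the same geometries, it gives a barrier of 44.8 kcal/mol in electronic energy above the minimum at the reactant end of the path at ωB97M-V/def2-TZVP//B3LYP-D3(BJ)/def2-SVP in the gas phase.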